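`F[C:6]F.CC[CH:5]=[C:2](C)C`

The two bonds you have to make are C6-C5 and C6-C2, in `F[C:6]F.CC[CH:5]=[C:2](C)C>>CC[C@H:5]1[C:6](F)(F)[C:2]1(C)C`. The step drawn here, read from left to right, is an addition of a singlet carbene to an alkene (cyclopropanation). And what has to give way? Look at C5-C2, the double bond of the alkene: it drops to a single bond, and you break no other bond. What do you start from? On the left you have `F[C:6]F`, difluorocarbene, in which C6 carries two fluorine atoms and nothing else. Beside it stands `CC[CH:5]=[C:2](C)C`, the alkene, where C5 bears an ethyl group and a hydrogen and C2 bears two methyl groups. What do you end with? On the right you have one molecule, `CC[C@@H:5]1[C:2](C)(C)[C:6]1(F)F`, a cyclopropane with a three-membered ring. Which atoms make up that ring? They are C5, C6 and C2, with C5 drawn in a defined configuration. The comparison is of electronic energies in the gas phase; only the level of the energy changes: the geometries are those of B3LYP-D3(BJ)/def2-SVP; a reaction energy is the difference between the separate, relaxed molecules of the two sides. At B3LYP-D3(BJ)/def2-SVP this step's reaction energy is -56.3 kcal/mol; at ωB97M-V/def2-TZVP it is -51.1 kcal/mol: a shift of +5.2 kcal/mol. Among the 134 steps counted for this class, the shift has a median of +5.1 kcal/mol, eight of ten from +3.1 kcal/mol to +5.7 kcal/mol; among those counted, this step lies inside that span. With a further step of this class in hand, the reaction energy at ωB97M-V/def2-TZVP is estimated as the one at B3LYP-D3(BJ)/def2-SVP plus 5.1 kcal/mol, usually to within 2.0 kcal/mol (how far the span above reaches from its median); the margin tells how well the one level can stand in for the other in this class, not how accurate either is. For this step the rule yields -56.3 kcal/mol plus 5.1 kcal/mol, that is -51.2 kcal/mol; the calculation at ωB97M-V/def2-TZVP has -51.1 kcal/mol, a gap of 0.1 kcal/mol, inside the margin.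

How often such an estimate holds was counted on some computed cases of the class; for further cases it may hold less often.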